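`C[NH:4]/[C:9](N)=[CH:2]\[CH:6]=O`

How far is the barrier of this step corrected, and what margin do I keep for a further step of its class?

Let us take the ring of four reacting atoms at the saddle point, N4, C9, C2 and C6, and read it from the reaction as drawn: `C[NH:4]/[C:9](N)=[CH:2]\[CH:6]=O>>C[NH:4][CH:6]=O.N[C:9]#[CH:2]`. This step is classed by the bonds that change in it: a carbon-nitrogen bond forms, a carbon-carbon bond breaks, a carbon-nitrogen bond breaks and a carbon-carbon double bond becomes a triple bond; the other members are steps that start from one molecule, taken from a public data set and computed anew, that share this pattern. The class takes in which changing bonds share an atom and leaves out all else in a structure; in size the members go up to 10 non-hydrogen atoms.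

The reactant is one open-chain molecule with a carbon-carbon double bond between C9 and C2. C9 carries two nitrogens: N4, which bears a methyl group and one hydrogen, and an unlabelled amino group. C2 carries one hydrogen and C6, the carbon of an aldehyde group, which bears one hydrogen and a double-bonded oxygen. As drawn, N4 and C6 stand cis across that double bond, with no bond between them. N4-C6 forms. C6-C2 breaks, and N4-C9 breaks too, which leaves two molecules where there was one. C9-C2 rises to a triple bond. In the amide product, N4 now bears the aldehyde carbon C6 in place of C9. In the alkyne product, C9 bears the amino group and C2 bears its hydrogen, with the triple bond between them.

Measured from the minimum at the reactant end of the path, the two barriers share one level, B3LYP-D3(BJ)/def2-SVP in the gas phase, which also gave geometries and harmonic frequencies; in this class one molecule passes through the saddle point. Vibrations keep half a quantum each even at absolute zero: the zero-point energy; its change on the way to the saddle point goes into the barrier. -2.9 kcal/mol: that is the correction of this step, whose barrier is 95.0 kcal/mol in electronic energy and 92.1 kcal/mol with zero-point energy. Counted over 50 of the class's steps, the correction has a median of -2.8 kcal/mol; the middle four fifths reach from -3.8 kcal/mol to -2.2 kcal/mol; the step told here lies inside that range. The rule to carry over: electronic barrier less 2.8 kcal/mol gives the barrier with zero-point energy, within 1.0 kcal/mol for at least four in five counted steps. Applied here the rule yields 92.2 kcal/mol, the calculation 92.1 kcal/mol; that leaves 0.1 kcal/mol, which is inside the margin.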